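Let us put on the board what the forecaster could see, and what it could not. It had the drawn structures, the list of bonds that change, and the question; it had none of the numbers. The reactant is `C[C:3](C)([N:5]=O)[C:9](C)(O)[CH3:2]`. On the other side stand two molecules, `C[C:3](C)=[C:9](C)O` and `O=[N:5][CH3:2]`. Reading the drawings ourselves: C3 carries two methyl groups and the nitroso nitrogen N5, and its neighbour C9 carries a hydroxyl group, one unlabelled methyl group and the methyl carbon C2. Between the two drawings C9-C2 breaks. C3-N5 breaks as well. C2-N5 forms. C9-C3 rises to a double bond. The reacting atoms C2, C9, C3 and N5 form a ring of four atoms at the transition state.

Now the forecaster's line of thought. The forecaster reasoned that handing a saturated methyl group across so small a ring should be intrinsically costly. It thought that two sigma bonds would have to be largely broken before the new one could give much back. It also thought that the methyl carbon would have poor overlap with its two partners while bridging them. The forecaster argued that several features should take something off that cost. It expected the bond from the tertiary carbon to the nitroso nitrogen to be weak and to stretch cheaply. It expected the hydroxyl group to support the developing double bond, and any positive character at its carbon, with a lone pair. For the geometry, the forecaster judged the methyl transfer to be the difficult event. It pictured the methyl carbon roughly flattened between the carbon it leaves and the nitrogen it joins, and it expected both of those distances to be long. For the look of the saddle point, the forecaster reasoned from a product side that should lie above the reactant, and from the extent of cleavage it expected in the two breaking bonds, that the transition state would be late.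

The RGD1 data set gives the saddle point and the energies: electronic energies at B3LYP-D3/TZVP in the gas phase, each side as the set optimised it, each molecule on its own. Ours, on the set's geometries, are the bond orders (Wiberg, IAO basis) and the IAO charges, at B3LYP-D3(BJ)/def2-SVP. The set assigned the saddle point to this reaction with a trained classifier, and it reports no path followed from it at a DFT level.

We begin with the methyl carbon and its two partners in the ring. On the nitrogen side the optimised saddle point has C2-N5 at 2.06 Å at the transition state. The forecast of 2.10 Å for C2-N5 is 0.04 Å longer than the calculated value and counts as a hit. On the carbon side we find C9-C2 at 2.28 Å. For that distance, the forecast of 2.20 Å for C9-C2 is 0.08 Å shorter than the calculated value and counts as a hit. The remaining breaking bond of the ring comes out as C3-N5 at 1.67 Å.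

Lengths are one reading; the bond orders are the other, so let us write them beside the ring. The methyl carbon shows a bond order of 0.45 for C2-N5 and a bond order of 0.35 for C9-C2. Between the two breaking bonds, the bond order of C3-N5 at the transition state, 0.71, is larger than that of C9-C2, 0.35. The bond between the two fully substituted carbons has a bond order of 1.09 for C9-C3 at the transition state.

How far has each bond come, as a share of its own change? For the new bond, C2-N5 stands at 43% of its change in bond order. For the two breaking bonds, C9-C2 stands at 65% of its change in bond order, and C3-N5 stands at 26% of its change in bond order. At the transition state, C9-C2 is further along than C3-N5, and at the transition state, C2-N5 is further along than C3-N5. So the forecaster's guess that both sigma bonds would be largely broken before the new one gave much back does not hold for C3-N5. We can add a synchronicity of 0.77 at the transition state. Then the mean: on average the three forming and breaking bonds stand at 45% of their change in bond order at the transition state. On the position of the saddle point, the blind forecast that the transition state would be late does not hold: this is a central transition state.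

That leaves the energies. Between reactant and the two products the data set has a 20.6 kcal/mol reaction energy. For the way back we write down a reverse barrier above the separate products that comes to 35.7 kcal/mol. In the forward direction the saddle point means a barrier of 56.3 kcal/mol above the reactant. And here the blind forecast of 85.0 kcal/mol for the barrier lies 28.7 kcal/mol over the calculated value.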